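In `c1ccc([C:4]([CH:5]=[C:9]=[O:7])=[O:1])cc1.C[C:8]#[C:6]C>>C[c:8]1[o:1][c:4](-c2ccccc2)[cH:5][c:9](=[O:7])[c:6]1C` the bonds to be made are O1-C8 and C9-C6. As drawn, from left to right, this step is a [4+2] cycloaddition of an alpha-oxoketene with an alkyne to a 4H-pyran-4-one.

What has to be broken? No pair of bonded atoms comes apart as drawn. The other bonds on the list stay in place and change their order.

What are the two molecules? The first, `[O:7]=[C:9]=[CH:5][C:4](=[O:1])c1ccccc1`, is the alpha-oxoketene. Its chain runs from O1 through C4 and C5 to C9, and O7 stands at the end of the chain on C9. C4 is a ketone carbon and bears a phenyl group beside O1. C5 bears one hydrogen. The second molecule, `C[C:8]#[C:6]C`, is the alkyne: C8 and C6 are joined by a triple bond, and each of them bears one methyl group.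

Which atoms meet? The ketone oxygen O1 takes one alkyne carbon, and O1-C8 is a new bond. The ketene carbon C9 takes the other alkyne carbon, and C9-C6 is a new bond.

What becomes of the bonds already there? O1-C4 drops to a single bond. C4-C5 rises to a double bond. C5-C9 drops to a single bond. C8-C6, a triple bond in the alkyne, becomes a double bond. O7 is drawn with a double bond to C9 on both sides.

What is new in the product? The product `C[c:8]1[o:1][c:4](-c2ccccc2)[cH:5][c:9](=[O:7])[c:6]1C` holds a new six-membered ring with O1 as its one oxygen. C9 is now a ring carbonyl carbon, with O7 outside the ring, and C8 and C6 are ring carbons that each keep their methyl group.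

Counted from the separated molecules: electronic energies, gas phase, geometries from B3LYP-D3(BJ)/def2-SVP throughout. From B3LYP-D3(BJ)/def2-SVP to ωB97M-V/def2-TZVP this step's barrier goes from 13.5 kcal/mol to 21.0 kcal/mol: by +7.5 kcal/mol. In its class, 47 steps computed alike, the same change comes to +7.3 kcal/mol in the median and to between +6.1 kcal/mol and +8.3 kcal/mol in eight of ten: this step lies inside that span. Add the class's median to a barrier at B3LYP-D3(BJ)/def2-SVP: in eight of ten or more of these steps the sum lay within 1.2 kcal/mol of the barrier at ωB97M-V/def2-TZVP; on a next step of the class allow for as much. On this step itself 13.5 kcal/mol with the median added gives 20.8 kcal/mol, 0.2 kcal/mol from the 21.0 kcal/mol at ωB97M-V/def2-TZVP: within that allowance.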